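Can a calculation tell you which way round `C#CBr` adds to `C/N=[N+](\C)[N-]c1cc(F)cc(F)c1`? Start with the drawing. In `C/[N:7]=[N+:8](\C)[N-:6]c1cc(F)cc(F)c1` three nitrogens stand in a chain. N7 carries a methyl group and a double bond to N8; N8 carries the second methyl group and the formal plus charge; N6 carries the formal minus charge and the difluorophenyl ring. Now take the small molecule, `Br[C:5]#[CH:9]`: C5 carries the bromine, C9 carries the hydrogen, and a triple bond joins them.

What can these two molecules do? The ends of the nitrogen chain, N7 and N6, bond to the two carbons, and each end can take either carbon. That is the whole fork. On path 1, N7-C9 forms and N6-C5 forms: `C/[N:7]=[N+:8](\C)[N-:6]c1cc(F)cc(F)c1.Br[C:5]#[CH:9]>>C[N:7]1[N:8](C)[N:6](c2cc(F)cc(F)c2)[C:5](Br)=[CH:9]1`. The product is `C[N:7]1[CH:9]=[C:5](Br)[N:6](c2cc(F)cc(F)c2)[N:8]1C`, with the bromine-bearing carbon bonded to the nitrogen of the aryl ring. Take a pencil and walk round its ring: N7, C9, C5, N6, N8, and back to N7. On path 2, N7-C5 forms and N6-C9 forms: `C/[N:7]=[N+:8](\C)[N-:6]c1cc(F)cc(F)c1.Br[C:5]#[CH:9]>>C[N:7]1[N:8](C)[N:6](c2cc(F)cc(F)c2)[CH:9]=[C:5]1Br`. The product is `C[N:7]1[C:5](Br)=[CH:9][N:6](c2cc(F)cc(F)c2)[N:8]1C`, with the bromine-bearing carbon bonded to the methyl-bearing N7. Walk round this ring too: N7, C5, C9, N6, N8, and back to N7.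

Each drawn product has a ring of five atoms. On both paths N7-N8 drops to a single bond and C5-C9 drops to a double bond. The formal plus and minus charges of the chain are gone in both drawn products. Notice what stays put: the two methyl groups, the bromine and the aryl ring keep their atoms throughout. The paths share all of this and differ in the pairing of nitrogen with carbon.

Three things are open, then. How high is the barrier on each path? Can the calculation separate the two? And how evenly do the two new bonds come along at each transition state?

Follow each path up to its saddle point, where the reacting atoms form a ring of five atoms. You need one convention for bonds and atoms: the bond orders are of Wiberg's kind, in the IAO basis and the charges are IAO charges, at B3LYP-D3(BJ)/def2-SVP. Where do the saddle points stand on the way from the reactants to the products? The transition state is early in both paths.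

How high are they? Here is the convention for energies: unless something else is named, an energy here is an electronic energy at ωB97M-V/def2-TZVP on geometries from B3LYP-D3(BJ)/def2-SVP in the gas phase, and a barrier is counted from the separated molecules. Now set the two paths side by side: the barrier in electronic energy above the separated molecules at ωB97M-V/def2-TZVP//B3LYP-D3(BJ)/def2-SVP in the gas phase on path 1, 15.1 kcal/mol, and that on path 2, 14.8 kcal/mol, are about the same. How wide is the gap? The barrier in electronic energy above the separated molecules at ωB97M-V/def2-TZVP//B3LYP-D3(BJ)/def2-SVP in the gas phase of path 2 and that of path 1 lie 0.3 kcal/mol apart, which counts as about the same. And the question we opened with? Path 2 and path 1 lie too close to name a winner.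

Now compare the two products. The reaction energy in electronic energy between the separate, relaxed molecules of the two sides at ωB97M-V/def2-TZVP//B3LYP-D3(BJ)/def2-SVP in the gas phase on path 1, -60.2 kcal/mol, is higher than that on path 2, -62.3 kcal/mol.

What sets the two transition states apart? Begin with what they share: the two paths are about the same in the mean share of their change in bond order that the two forming bonds have made, the charge on N7 and the charge on N6, all at the transition state. Turn now to what differs. How evenly do the two new bonds come along? The synchronicity at the transition state of path 2, 0.96, is larger than that at the transition state of path 1, 0.82. Look closer at the second path: at the transition state of path 2, N7-C5 and N6-C9 are about equally far along.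

What about the two carbons? Read them atom by atom, the bromine-bearing C5 and the hydrogen-bearing C9, on each path in turn. Path 1 shows a charge of -0.20 e on C9 at the transition state of path 1 and a charge of -0.21 e on C5. Path 2 shows a charge of -0.17 e on C5 at the transition state of path 2 and a charge of -0.22 e on C9.

One more pair of barriers remains, and you can judge for yourself how it stands beside the pair you have already seen: the barrier in electronic energy above the separated molecules at B3LYP-D3(BJ)/def2-SVP in the gas phase on path 1, 10.9 kcal/mol, and that on path 2, 11.1 kcal/mol, are about the same.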